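Which bonds change in the reaction `COC(=O)[C:9](C#N)=[N+:5]=[N-:4].CC(=O)O[CH:1]=[CH2:2]>>COC(=O)[C@:9]1(C#N)[N:5]=[N:4][CH2:2][C@@H:1]1OC(C)=O`, and how high is its barrier?

At the transition state, where the carbonyl group of the methyl ester is s-cis to the C9-N5 bond, the ring of atoms in which the bonds change has five members: C9, N5, N4, C2 and C1. Three of them, C9, N5 and N4, come from the first reactant, and two, C1 and C2, from the second. In the first reactant C9 carries the methyl ester group and the cyano group and is drawn double-bonded to N5, which is drawn double-bonded to N4. N5 bears a formal positive charge and N4 a formal negative charge. This chain of three atoms has two ends, C9 and N4. In the second reactant C1 carries the acetate oxygen and one hydrogen, and C2 is the methylene end of the double bond C1-C2.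

The drawn product pairs these ends in one way: C9 meets C1, the carbon with the acetate oxygen, and N4 meets the methylene carbon C2. So C9-C1 forms and N4-C2 forms, and two bonds form in this step. C9 then has four neighbours, the ester carbon, the cyano carbon, N5 and C1, so C9-N5 drops to a single bond. C1 gains C9 as a neighbour and C2 gains N4, so C1-C2 drops to a single bond. N5-N4 is drawn double in the reactant and in the product, and the product as drawn bears neither formal charge. No atom leaves: the ester and cyano groups stay bonded to C9, the acetate group stays bonded to C1, and C2 keeps its two hydrogens. The product is a five-membered ring of C9, N5, N4, C2 and C1, with stereocentres at C9 and C1.

What remains is the height of the barrier on the way to this ring.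

Energies are electronic, at B3LYP-D3(BJ)/def2-SVP; the barrier is counted from the complex of the two partners; each number in a solvent rests on single points at the gas-phase geometries and is set against the gas phase; 0.5 kcal/mol or less counts as about the same.

For this step the calculation gives a barrier of 25.0 kcal/mol in the gas phase.

In acetonitrile the conductor-like model lowers the barrier by 0.5 kcal/mol and SMD lowers it by 1.5 kcal/mol: the first counts as about the same as in the gas phase.

In toluene the conductor-like model lowers the barrier by 0.3 kcal/mol and SMD lowers it by 0.7 kcal/mol: the first counts as about the same as in the gas phase.

In the conductor-like model the barrier comes out about the same in acetonitrile and in toluene: 0.2 kcal/mol apart.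

By charge is meant the IAO charge.

The labelled atoms are the chain atoms C9, N5 and N4 and the two alkene carbons C1 and C2: at them C9-C1 and N4-C2 form, C9-N5 drops to a single bond, C1-C2 drops to a single bond, and N5-N4 is the bond drawn double on both sides of the arrow.

The labelled atoms bear 0.24 e less charge, whatever its sign, at the transition state than at the reactant end of the path.

Take 100 steps computed alike whose labelled atoms bear over 0.10 e less charge, signs aside, at the transition state: acetonitrile in the conductor-like model lowers the barrier in 31 of them, leaves it about the same in 36 and raises it in 33; this step is among the 36 with about the same barrier; in SMD acetonitrile lowers this step's barrier.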